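Start with what the drawing settles: `C[C:7]1=[CH:6]C[CH:9]=[CH:5]1.CC(=O)OC[CH:4]=[O:3]>>CC(=O)OC[C@H:4]1[C@@H:6]2C[C@@H:9]([CH:5]=[C:7]2C)[O:3]1`. On the five-membered ring, C7 carries the methyl group and stands next to C6. The diene runs from C6 through C7 and C5 to C9, and a methylene group joins C6 and C9. C4 is the aldehyde carbon, double-bonded to O3, and it carries the acetoxymethyl group.

As drawn, from left to right, this step is a hetero-Diels-Alder reaction of a diene with a heterodienophile.

What has to change? Two bonds form, C6-C4 and C9-O3. C4-O3, C6-C7 and C5-C9 each drop to a single bond, and C7-C5 rises to a double bond. The transition state is endo, with the reacting atoms in a ring of six atoms.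

How high should the climb be? The forecaster reasoned that a carbonyl is a poorer dienophile than an alkene. It reasoned that the carbon-oxygen pi bond is strong and that the new carbon-oxygen sigma bond is not especially strong. The forecaster thought that the methyl group on C7 lifts the donor character of the diene, and that the side chain on C4 makes the carbonyl a slightly better acceptor. The barrier should therefore stand above that of a plain cyclopentadiene with an alkene, and the compact cyclic diene should keep it in check.

And the energy of the whole step? The forecaster reasoned that two pi bonds are traded for two sigma bonds. Losing a carbonyl pi bond should leave the step exothermic, but less so than an all-carbon cycloaddition. The bridged ether product should cost something as well.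

Which barrier is meant, though? The setting, unless another is named: electronic energy, ωB97M-V/def2-TZVP//B3LYP-D3(BJ)/def2-SVP, the gas phase, with a barrier measured from the separated molecules.

For this saddle point the calculation gives a barrier of 16.6 kcal/mol above the separated molecules, in electronic energy at ωB97M-V/def2-TZVP//B3LYP-D3(BJ)/def2-SVP in the gas phase. The blind forecast of 25.0 kcal/mol for the barrier in electronic energy above the separated molecules at ωB97M-V/def2-TZVP//B3LYP-D3(BJ)/def2-SVP in the gas phase was 8.4 kcal/mol too high.

Is that bare number all one needs to know? Zero-point energy is the vibrational energy that a molecule keeps even in its lowest state. With it included, the saddle point stands at a barrier of 19.0 kcal/mol above the separated molecules, in electronic energy with zero-point energy at ωB97M-V/def2-TZVP//B3LYP-D3(BJ)/def2-SVP in the gas phase. Enthalpy gives a barrier of 18.3 kcal/mol above the separated molecules, in enthalpy at ωB97M-V/def2-TZVP//B3LYP-D3(BJ)/def2-SVP in the gas phase.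

Free energy is the next question. The harmonic treatment gives a barrier of 32.0 kcal/mol above the separated molecules, in free energy (harmonic, 1 atm) at ωB97M-V/def2-TZVP//B3LYP-D3(BJ)/def2-SVP in the gas phase. Treating the low modes after Grimme gives a barrier of 32.9 kcal/mol above the separated molecules, in free energy (low modes after Grimme, 1 atm) at ωB97M-V/def2-TZVP//B3LYP-D3(BJ)/def2-SVP in the gas phase. The standard state is the remaining choice of this kind: the harmonic treatment gives a barrier of 30.1 kcal/mol above the separated molecules, in free energy (harmonic, 1 M) at ωB97M-V/def2-TZVP//B3LYP-D3(BJ)/def2-SVP in the gas phase, and the low-mode treatment gives a barrier of 31.0 kcal/mol above the separated molecules, in free energy (low modes after Grimme, 1 M) at ωB97M-V/def2-TZVP//B3LYP-D3(BJ)/def2-SVP in the gas phase.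

What of the method itself, on unchanged geometries? On the geometries optimised at B3LYP-D3(BJ)/def2-SVP, the saddle point's and those of the minima on both sides, the barrier in electronic energy above the separated molecules in the gas phase comes to 12.3 kcal/mol at B3LYP-D3(BJ)/def2-SVP, 11.0 kcal/mol at B3LYP-D3(BJ)/6-31G(d), 16.6 kcal/mol at ωB97X-D/6-311+G(d,p) and 16.6 kcal/mol at ωB97M-V/def2-TZVP.

And each shift against the level of the geometries? With B3LYP-D3(BJ)/def2-SVP as the reference, B3LYP-D3(BJ)/6-31G(d)//B3LYP-D3(BJ)/def2-SVP gives a barrier, counted from the separated molecules, that is 1.3 kcal/mol lower, in electronic energy in the gas phase. With B3LYP-D3(BJ)/def2-SVP as the reference, ωB97X-D/6-311+G(d,p)//B3LYP-D3(BJ)/def2-SVP gives a barrier, counted from the separated molecules, that is 4.3 kcal/mol higher, in electronic energy in the gas phase.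

Where does the step lead? The step shows a reaction energy that comes to -5.8 kcal/mol between the minima at the two ends of the path, in electronic energy at B3LYP-D3(BJ)/def2-SVP in the gas phase. The path shows a reaction energy that comes to -9.3 kcal/mol between the minima at the two ends of the path, in electronic energy at ωB97M-V/def2-TZVP//B3LYP-D3(BJ)/def2-SVP in the gas phase. The two sides show a reaction energy that comes to -14.8 kcal/mol between the separate, relaxed molecules of the two sides, in electronic energy at ωB97M-V/def2-TZVP//B3LYP-D3(BJ)/def2-SVP in the gas phase. The blind forecast of -15.0 kcal/mol for the reaction energy in electronic energy between the separate, relaxed molecules of the two sides at ωB97M-V/def2-TZVP//B3LYP-D3(BJ)/def2-SVP in the gas phase was 0.2 kcal/mol too low, which counts as a hit.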